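Exam question: for the step `CC[C:5]#[N+:7][O-:3].COC[C:6](C)=[CH2:8]>>CC[C:5]1=[N:7][O:3][C@:6](C)(COC)[CH2:8]1`, how high is the barrier, how long are the two forming bonds at the transition state, and how far along the path does that transition state stand?

The forecaster thought at first sight that C5-C8 would be clearly shorter than O3-C6 at the transition state. As drawn, from left to right, this step is a 1,3-dipolar cycloaddition of a nitrile oxide to an alkene. Partner A is `CC[C:5]#[N+:7][O-:3]`, which bears O3, C5 and N7, and partner B is `[CH2:8]=[C:6](C)COC`, which bears C6 and C8. In partner A, C5 carries the ethyl group and is joined to N7, and N7 is joined to O3. N7 bears the formal positive charge and O3 the formal negative charge. In partner B, C8 is the bare methylene end of the double bond, and C6 carries a methyl group and a methoxymethyl group. C5-C8 and O3-C6 form, and the product holds a ring of five atoms: C5, N7, O3, C6 and C8. In that ring, C5 and N7 are now joined by a double bond, while N7 and O3 are joined by a single bond, as are C6 and C8.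

The forecaster reasoned that the two groups on C6 would push the forming O3-C6 distance outward. It reasoned that a partial positive charge at C6 would be stabilised and that the oxygen could therefore stay further out. The forecaster judged that the two groups on C6 would also exact a cost at that end of the alkene. It assumed that the complex of the two partners would lie somewhat below the separated molecules, which would add to a barrier counted from it. The forecaster thought that this pair of partners would lack strong polar acceleration. The forecaster concluded that two long forming bonds would place the transition state before the midpoint of the path and that it would be early.

Now to the calculation, beginning with the geometry. The path runs in one stage. The product has C5-C8 measuring 1.51 Å at the product end of the path, and the optimised saddle point has C5-C8 measuring 2.20 Å at the transition state. The forecast of 2.20 Å for C5-C8 is exactly the calculated value and counts as a hit. For the carbon-oxygen bond, the calculation finds O3-C6 measuring 1.46 Å at the product end of the path and O3-C6 measuring 2.39 Å at the transition state. The forecast of 2.50 Å for O3-C6 is 0.11 Å longer than the calculated value and counts as a hit.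

How high is the climb? Energies are given in enthalpy at M06-2X/def2-TZVP//B3LYP-D3(BJ)/def2-SVP in the gas phase and a barrier is counted from the complex of the two partners, unless something else is named. The step as a whole comes out with a reaction energy of -40.2 kcal/mol at M06-2X/def2-TZVP//B3LYP-D3(BJ)/def2-SVP in the gas phase, in enthalpy, between the minima at the two ends of the path. Between the frontier orbitals of the two partners, the gap from the HOMO of partner B to the LUMO of partner A at B3LYP-D3(BJ)/def2-SVP, 7.6 eV, is larger than the gap from the HOMO of partner A to the LUMO of partner B at B3LYP-D3(BJ)/def2-SVP, 7.0 eV. On the cost of bending the partners into their saddle-point shapes, the electronic distortion energy of partner B at B3LYP-D3(BJ)/def2-SVP in the gas phase, 4.7 kcal/mol, is smaller than that of partner A, 18.0 kcal/mol. The 18.0 kcal/mol of electronic energy to distort partner A, the 4.7 kcal/mol of electronic energy to distort partner B and the electronic interaction energy of -14.3 kcal/mol between them add up to the barrier of 8.4 kcal/mol in electronic energy above the separated molecules at B3LYP-D3(BJ)/def2-SVP in the gas phase. The step has to pass a barrier of 19.2 kcal/mol at M06-2X/def2-TZVP//B3LYP-D3(BJ)/def2-SVP in the gas phase, in enthalpy, above the complex of the two partners. The blind forecast of 14.0 kcal/mol for the barrier in enthalpy above the complex of the two partners at M06-2X/def2-TZVP//B3LYP-D3(BJ)/def2-SVP in the gas phase lies 5.2 kcal/mol under the calculated value.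

How far along the path does the transition state stand? By bond order is meant the Wiberg bond order in the IAO basis, by charge the IAO charge, at B3LYP-D3(BJ)/def2-SVP. The two new links show a C5-C8 bond order of 0.30 at the transition state and an O3-C6 bond order of 0.19. The links already present in the partners show a C5-N7 bond order of 2.12, a C8-C6 bond order of 1.62 and an N7-O3 bond order of 1.39. C5-C8 stands at 30% of its change in bond order, and O3-C6 stands at 21% of its change in bond order. The two forming bonds have made 25% of their change in bond order on average. The blind forecast that the transition state would be early holds: this is an early transition state.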